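`CN(C)/[C:3](=[CH:7]\COC[CH:1]=[CH2:5])[CH:8]=[CH2:2]`

Two bonds have to form, C7-C1 and C2-C5, in the reaction drawn as `CN(C)/[C:3](=[CH:7]\COC[CH:1]=[CH2:5])[CH:8]=[CH2:2]>>CN(C)[C:3]1=[CH:8][CH2:2][CH2:5][C@H:1]2COC[C@@H:7]21`. C7-C3 drops to a single bond, C8-C2 drops to a single bond, C1-C5 drops to a single bond, and C3-C8 rises to a double bond. None of the drawn bonds breaks.

As drawn, from left to right, this step is an intramolecular Diels-Alder reaction.

Read the reactant along its chain. C7, C3, C8 and C2 make a run of four carbons with double bonds at C7-C3 and C8-C2, and a dimethylamino group stands on C3. C1 and C5 are the two carbons of the remaining double bond. C2 and C5 are both terminal methylene carbons, and in the drawn product they are neighbouring ring methylenes. C7 and C1 are already linked through a methylene, an oxygen and another methylene. The oxygen and the two methylene groups beside it take no part in the bond changes as drawn. The drawn product has a six-membered ring fused to a five-membered ring that holds the oxygen. C1 and C7 are the carbons shared by the two rings, and each carries one hydrogen. The nitrogen stays on C3, which in the product carries the double bond to C8.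

The path can now be followed through the atoms C7, C1, C2 and C5. The level is B3LYP-D3(BJ)/def2-SVP in the gas phase, the energies are given in electronic energy and a barrier is counted from the minimum at the reactant end of the path, unless something else is named. Also, the bond orders are of Wiberg's kind, in the IAO basis and the charges are IAO charges.

How long are C7-C1 and C2-C5 at a point on the climb? 26% into the stretch of the path in which the bonds change, the electronic energy at B3LYP-D3(BJ)/def2-SVP in the gas phase stands at 15.1 kcal/mol above the minimum at the reactant end of the path; C7-C1 is 2.43 Å long (bond order 0.13), C2-C5 is 2.60 Å long (0.12).

How high is the saddle point that the path has to cross? The calculation finds an 18.7 kcal/mol barrier above the minimum at the reactant end of the path, in electronic energy at B3LYP-D3(BJ)/def2-SVP in the gas phase; beside it stands a 23.3 kcal/mol barrier above the minimum at the reactant end of the path, in electronic energy at ωB97M-V/def2-TZVP//B3LYP-D3(BJ)/def2-SVP in the gas phase.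

Where on the path does the transition state lie? The transition state comes at 47% of the stretch of the path in which the bonds change.

And how far have the two forming bonds come at that saddle point? Early or late is judged here by the bond orders: on average the two forming bonds have come 33% of their way at the transition state (early under 40%, late over 60%), which makes it early; the place on the way, in per cent of the stretch, is a second measure. In the calculation, the path has a single stage.

How long are C7-C1 and C2-C5 beyond the transition state? 97% into the stretch of the path in which the bonds change, the electronic energy at B3LYP-D3(BJ)/def2-SVP in the gas phase stands at 24.6 kcal/mol below the minimum at the reactant end of the path; C7-C1 is 1.65 Å long (bond order 0.91), C2-C5 is 1.70 Å long (0.95). At 97% of that stretch the path is not yet at its end: the energy there lies 14.9 kcal/mol above the minimum at the product end of the path. The calculation gives a reaction energy that comes to -39.5 kcal/mol between the minima at the two ends of the path, in electronic energy at B3LYP-D3(BJ)/def2-SVP in the gas phase.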